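Student: Looking at `CC(=O)[N-:5][N+:7](C)=[CH2:3].NC(=O)[CH:9]=[CH2:6]>>CC(=O)[N:5]1[N:7](C)[CH2:3][C@H:9](C(N)=O)[CH2:6]1`, what changes from the left side to the right, and what margin do I keep on a further step of this kind?

Tutor: Two bonds have to be made, C3-C9 and N5-C6, and C3-N7 drops to a single bond, while C9-C6 drops to a single bond. The step drawn here, read from left to right, is a 1,3-dipolar cycloaddition of an azomethine imine to an alkene. No pair of atoms bonded on the left side stands apart on the right side, and the two molecules join with no atom lost. The azomethine imine on the left has a methylene end, C3, joined by a double bond to N7. N7 carries a methyl group and the formal positive charge, and it is bonded to N5, which carries an acetyl group and the formal negative charge. The partner is acrylamide: C6 is its methylene end, and C9 holds one hydrogen and the carbamoyl group. The product is an uncharged ring of five atoms, running N5, N7, C3, C9, C6. Both formal charges are gone. C3 and C6 are now ring methylene groups, and C9, with its hydrogen and carbamoyl group, is a stereocentre, drawn as one configuration.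

All energies are electronic energies in the gas phase; by reaction energy is meant the difference between the separate, relaxed molecules of the two sides; the geometries come from B3LYP-D3(BJ)/def2-SVP and stay the same at both levels. The reaction energy of this step is -39.3 kcal/mol at B3LYP/def2-SVP, -48.7 kcal/mol at B3LYP-D3(BJ)/def2-SVP; that is a shift of -9.4 kcal/mol. Among the 238 steps counted for this class, the shift has a median of -8.8 kcal/mol, eight of ten from -10.7 kcal/mol to -7.3 kcal/mol; this step is among those counted and lies inside that span. With a further step of this class in hand, take 8.8 kcal/mol off the value at B3LYP/def2-SVP, and the result estimates its reaction energy at B3LYP-D3(BJ)/def2-SVP, with a margin of 1.9 kcal/mol (how far the span above reaches from its median); the margin tells how well the one level can stand in for the other in this class, not how accurate either is. Worked on this step, -39.3 kcal/mol less 8.8 kcal/mol makes -48.1 kcal/mol; at B3LYP-D3(BJ)/def2-SVP the calculation gives -48.7 kcal/mol; the difference, 0.6 kcal/mol, is inside the margin.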